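The groups on the reacting atoms can be read straight off the drawing: `CC[SiH2:8][O:7]/[CH:6]=[CH:4]\[C:5](C)=[O:3]>>CC[SiH2:8][O:3]/[C:5](C)=[CH:4]\[CH:6]=[O:7]`. Silicon, Si8, carries one ethyl group and two hydrogens, and in the reactant its fourth bond goes to O7. O7 sits on C6, a carbon with one hydrogen of its own. C6 is double-bonded to C4, which also carries one hydrogen. C4 is joined to C5, and C5 carries a methyl group and the carbonyl oxygen O3. So the reactant has a silyl-bearing oxygen at one end of its carbon-carbon double bond and a methyl ketone at the other end. As drawn, from left to right, this step is a 1,5-shift of a silyl group between the two oxygens of a silyl enol ether of a 1,3-dicarbonyl compound.

Now take the changes along the chain, atom by atom. The silyl group moves from one oxygen to the other: O3-Si8 forms and O7-Si8 breaks. Along the chain between those two oxygens, the double bonds move over. C6-O7 rises to a double bond, C4-C6 drops to a single bond, C5-C4 rises to a double bond, and O3-C5 drops to a single bond. That makes one bond formed, one bond broken and four bonds changing order, all in the same step.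

The product is read the same way. O3 now carries the silyl group, still with its ethyl group and two hydrogens, and O3 sits on C5. C5 keeps its methyl group and is double-bonded to C4, which keeps its one hydrogen. C4 is singly bonded to C6, and C6 keeps its hydrogen and, with O7, makes an aldehyde. The carbon skeleton stays in one piece throughout, and the ethyl and methyl groups stay where they were.

The two ends of the chain differ by one group. C6 bears a hydrogen and C5 bears a methyl group. The silyl group starts on the oxygen at the hydrogen-bearing end and finishes on the oxygen at the methyl-bearing end, and C4 bears one hydrogen on both sides of the arrow.

Counted from the minimum at the reactant end of the path, the energies are electronic, at B3LYP-D3(BJ)/def2-SVP in the gas phase; how far a bond has come is measured by the share made of its change in Wiberg bond order from end to end of the path. 5.9 kcal/mol is the barrier, +0.4 kcal/mol the reaction energy. The saddle point has O3-Si8 at 1.92 Å (bond order 0.46) and O7-Si8 at 1.92 Å (bond order 0.46). 50%: so far, on the mean, the two forming and breaking bonds have come at the saddle point; over 31 steps of the class, computed alike, the median is 50%, and the middle eight tenths run from 49% to 50%: this step lies at the upper edge of that span, within a point of its end. These steps split at their median reaction energy, +0.7 kcal/mol: the less uphill half has its saddle points at a median of 49%, the other half at 50%: within a point of each other: in this class the two halves do not part; this step is of the less uphill half. Beside two other classes computed alike, from the most downhill on, each with its median reaction energy and the median of how far the bonds have come at its saddle points: a 1,3-dipolar cycloaddition of a nitrile ylide to an imine, 34 steps: -56.4 kcal/mol, 26%; a haloboration of an alkyne, boron and the halogen adding to one side over four centres, 31 steps: -13.0 kcal/mol, 41%; this step's class, 31 steps: +0.7 kcal/mol, 50%. On a next step of this step's class allow for one point to either side of the class's median: eight of ten or more of its steps lie within that.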